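The first thought on seeing `c1ccc([NH2+:1][BH3-:8])cc1.C1CC1[N:4]=[CH2:7]>>c1ccc([NH:1][BH2:8])cc1.C1CC1[NH:4][CH3:7]` is of the hydrogens that must travel from one molecule to the other. The step drawn here, read from left to right, is a transfer of two hydrogens from an amine borane to an imine. Partner A is `[BH3-:8][NH2+:1]c1ccccc1`, which bears N1, H1, H8 and B8, and partner B is `[CH2:7]=[N:4]C1CC1`, which bears N4 and C7.

Start with what the drawing itself offers. N1 carries the phenyl ring, B8 and two hydrogens, and H1 is the one of these two that moves. B8 carries three hydrogens, and H8 is the one that moves. As drawn, N1 has a formal positive charge and B8 a formal negative one. On the other molecule, N4 carries the cyclopropyl ring and is double-bonded to C7, a methylene end. On the right of the arrow, the former H1 sits on N4 and the former H8 sits on C7. The C7-N4 bond drops to a single bond, and N1 stays attached to B8.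

The forecaster pictured one cyclic handover of a proton and a hydride. It reasoned that the phenyl group should make the hydrogens on N1 more acidic. The forecaster expected the proton transfer to be easy. It also thought that the same group should pull electron density from N1 and slightly from B8. The hydride should then be a little less willing to leave. The forecaster therefore expected the B8-H8 bond to be only moderately stretched at the transition state. It expected the H8-C7 bond to be still fairly long there. The forecaster argued that strong carbon-hydrogen and nitrogen-hydrogen bonds would be made at the expense of a relatively weak boron-hydrogen bond. It concluded that the barrier from the preformed complex should be low. The forecaster also expected a transition state central in character.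

Now the calculation, beginning with the saddle point itself. The optimised structure has a single imaginary frequency of 1269i cm-1. In that mode, H1-N1 makes up 44% of the stretching of the four forming and breaking bonds in the imaginary mode, and H1-N4 makes up 42% of the stretching of the four forming and breaking bonds in the imaginary mode. Along the path the bonds change in one stage.

What does it cost to reach that structure? For the energies from here on, unless something else is named, barriers are counted from the complex of the two partners and given in electronic energy, in the gas phase, at ωB97X-D/def2-TZVP//B3LYP-D3(BJ)/def2-SVP. The account of the saddle point has three entries: the 26.9 kcal/mol of electronic energy to distort partner A, the 5.4 kcal/mol of electronic energy to distort partner B and the electronic interaction energy of -28.4 kcal/mol between them add up to the barrier of 3.9 kcal/mol in electronic energy above the separated molecules at B3LYP-D3(BJ)/def2-SVP in the gas phase. The main figure of the step is a barrier that comes to 22.9 kcal/mol above the complex of the two partners, in electronic energy at ωB97X-D/def2-TZVP//B3LYP-D3(BJ)/def2-SVP in the gas phase. The blind forecast of 14.0 kcal/mol for the barrier in electronic energy above the complex of the two partners at ωB97X-D/def2-TZVP//B3LYP-D3(BJ)/def2-SVP in the gas phase was 8.9 kcal/mol too low. Across the whole step, the calculation finds a reaction energy that comes to -27.9 kcal/mol between the minima at the two ends of the path, in electronic energy at ωB97X-D/def2-TZVP//B3LYP-D3(BJ)/def2-SVP in the gas phase.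

The next question is where the travelling hydrogens stand at the saddle point. On the boron side, the computed structure has B8-H8 at 1.22 Å at the reactant end of the path and B8-H8 at 1.32 Å at the transition state. The forecast of 1.40 Å for B8-H8 was 0.08 Å too long, which counts as a hit. On the carbon side, the pair of values is H8-C7 at 1.11 Å at the product end of the path and H8-C7 at 1.64 Å at the transition state. The forecast of 1.45 Å for H8-C7 was 0.19 Å too short. The other travelling hydrogen, H1, has H1-N1 at 1.26 Å and H1-N4 at 1.30 Å.

Bond orders and charges give a second view of the same structure, and here the charges are IAO charges and the bond orders are of Wiberg's kind, in the IAO basis, at B3LYP-D3(BJ)/def2-SVP. The imine nitrogen has a charge of -0.23 e on N4 at the reactant end of the path and a charge of -0.32 e on N4 at the transition state. The imine carbon has a charge of -0.10 e on C7 at the reactant end of the path and a charge of -0.07 e on C7 at the transition state.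

What remains is how far each bond has come. For the travelling H1, H1-N1 has covered 41% of the way to its product bond order, and H1-N4 has covered 40% of the way to its product bond order. For the travelling H8, B8-H8 has covered 31% of the way to its product bond order, and H8-C7 has covered 28% of the way to its product bond order. The four forming and breaking bonds have made 35% of their change in bond order on average. The blind forecast that the transition state would be central does not hold: the transition state is early.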